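`c1(Nc2ccccc2)c[n:5]c2c(OC)cccc2n1.[CH3:2][Br:9]`

Two bonds concern you in this step, N5-C2 and C2-Br9, and here is the reaction with its labels: `c1(Nc2ccccc2)c[n:5]c2c(OC)cccc2n1.[CH3:2][Br:9]>>c1[n+:5](c2c(nc1Nc1ccccc1)cccc2OC)[CH3:2].[Br-:9]`. N5-C2 forms and C2-Br9 breaks. In kind, the step is an SN2 attack on an alkyl halide by a pyridine-type ring nitrogen. Look at the drawn structures. In the substrate N5 is a ring nitrogen with no formal charge and two ring neighbours; in the product it carries the methyl group from the bromomethane and a positive formal charge, and Br9 stands alone as bromide with a negative one.

Between the two sides stands a saddle point. How high is it? And what do you mean by high: which kind of energy, and counted from where? Fix the terms before any number: barriers count from the isolated molecules, as gas-phase electronic energy, if nothing else is said. OrbMol v2 (a neural network potential) produced both energies and geometries. On those terms this saddle point has a barrier of 30.0 kcal/mol above the isolated molecules, in electronic energy. The path was followed from a single starting conformer.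

Is that the barrier? It is one correct answer among several. Change one thing at a time. Leave the bare electronic energy and go to free energy. In free energy (298 K, 1 atm, low modes treated after Grimme), the barrier from the isolated molecules is 12.4 kcal/mol higher than in electronic energy. The saddle point now has a barrier of 42.4 kcal/mol above the isolated molecules, in free energy. What does low modes after Grimme mean? Each vibration's entropy lies between that of a harmonic oscillator and that of a free rotor, and the softer the vibration, the closer to the rotor, while zero-point energy and enthalpy stay harmonic.

Now the other choice: where does the count begin? For two partners there are two zeros, and the calculation holds both. From the partners' complex the electronic barrier is 4.9 kcal/mol higher than from the separate molecules. For the same saddle point you now quote a barrier of 34.9 kcal/mol above the complex of the two partners, in electronic energy. Go to free energy once more and you quote a barrier of 36.8 kcal/mol above the complex of the two partners, in free energy. The potential imitates ωB97M-V in def2-TZVPD.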